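The 4-acetylphenyl member is drawn as `CC(=O)c1ccc([C:8]2=[C:1](Cl)[C:10](=[O:9])[C:2](=[O:7])[O:5]2)cc1>>CC(=O)c1ccc([C:8]([C:1](Cl)=[C:10]=[O:9])=[O:5])cc1.[C-:2]#[O+:7]`, and the isopropoxy member as `CC(C)O[C:8]1=[C:1](Cl)[C:10](=[O:9])[C:2](=[O:7])[O:5]1>>CC(C)O[C:8]([C:1](Cl)=[C:10]=[O:9])=[O:5].[C-:2]#[O+:7]`. The two reactions drawn here belong to one class: read from left to right, each is a loss of carbon monoxide from a furan-2,3-dione to an alpha-oxoketene.

The single change between the two structures is the group on C8: the 4-acetylphenyl member has a benzene ring bound there through one ring carbon, with an acetyl group in the para position, and the isopropoxy member has an isopropoxy group bound there through its oxygen. The rest of the reactant is the same in both. Each reactant contains a five-membered ring with one oxygen in it. Around that ring, O5 is bound to C8 and to C2, C8 is double-bonded to C1, C1 is bound to C10, and C10 is bound to C2. C1 bears the chlorine, C10 bears the carbonyl oxygen O9, and C2 bears the carbonyl oxygen O7. In both reactions two bonds break, O5-C2 and C2-C10, and none forms, which opens the ring. As drawn, O5-C8 rises to a double bond, C1-C8 drops to a single bond, C10-C1 rises to a double bond, and C2-O7 rises to a triple bond. The changed group thus sits on an atom at which neither breaking bond ends, and that atom is next to O5, which loses its bond to C2. C2 and O7 leave as carbon monoxide. The other product is the open-chain alpha-oxoketene, with the varied group still on C8, now a carbonyl carbon, and the chlorine still on C1.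

Which barrier is the lower is said only for gaps over 1.0 kcal/mol; one set of geometries, from B3LYP-D3(BJ)/def2-SVP, serves both kinds of energy, and the harmonic frequencies come from there too; both members' barriers are counted from the reactant at its lowest located minimum; the level B3LYP-D3(BJ)/def2-SVP and the gas phase apply to every barrier here; to get the zero-point-corrected energy, the harmonic vibrations' zero-point energy is added to the electronic energy.

In electronic energy, the 4-acetylphenyl member has a barrier of 35.0 kcal/mol and the isopropoxy member one of 21.1 kcal/mol, a gap of 13.9 kcal/mol with the isopropoxy member as the lower.

The 4-acetylphenyl member's barrier stands at 32.0 kcal/mol and the isopropoxy member's at 18.4 kcal/mol in the zero-point-corrected energy: the two lie 13.6 kcal/mol apart, and the isopropoxy member has the lower barrier.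

The barriers move by -3.0 kcal/mol for the 4-acetylphenyl member and by -2.7 kcal/mol for the isopropoxy member between electronic energy and the zero-point-corrected energy; the gap between the two, counted as the isopropoxy member's barrier less the 4-acetylphenyl member's, changes from -13.9 kcal/mol to -13.6 kcal/mol, by 0.3 kcal/mol.

For the 345 pairs counted in this class, which 238 reactions make up, 2.8 kcal/mol is the median size of a barrier's move and 0.1 kcal/mol that of a gap's; eight of ten gaps move by 0.2 kcal/mol or less; counted over the 196 pairs whose gap is called in electronic energy: the same order in the zero-point-corrected energy in 191, the other order in none, too close to call in 5; this pair is among those counted.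

As for a further pair of this class, the estimate of the gap in the zero-point-corrected energy is the gap in electronic energy, to within 0.2 kcal/mol in eight cases of ten; the barriers themselves move at least twice as far: 2.8 kcal/mol in the median against 0.1 kcal/mol; how true the harmonic treatment is lies outside these numbers.

This pair's gap moves by 0.3 kcal/mol, beyond the allowance of 0.2 kcal/mol; and the order stands: the lower barrier is the isopropoxy member's in electronic energy and in the zero-point-corrected energy.

How often such an estimate holds was counted on some computed cases of the class; for further cases it may hold less often.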